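All the forecaster could see was the drawing of the step and the list of bonds that change; every energy, length and bond order of the calculation stayed hidden from it. The step, with labels on the reacting atoms: `CC[CH2:8][S:9][S@@:5](C)=[O:6]>>CC[CH:8]=[S:9].C[S:5][OH:6]`.

The step drawn here, read from left to right, is a syn elimination of a thiosulfinate over five centres, giving a thiocarbonyl compound and a sulfenic acid.

Reading the left side: C8 carries the ethyl group and H8, and it is bonded to S9. S9 is bonded to S5, and S5 carries a methyl group and O6. On the right, C8 and S9 sit in one molecule, while S5, O6 and H8 sit in the other. So H8-O6 forms, H8-C8 breaks and S9-S5 breaks. C8-S9 rises to a double bond and S5-O6 drops to a single bond. The atoms H8, C8, S9, S5 and O6 make up the ring of the transition state.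

The forecaster reasoned that O6 would take H8 from C8 as S9-S5 breaks. The forecaster expected the weak S9-S5 bond to make the step easier. It reasoned that the new carbon-sulfur pi bond would be weak and that the thiocarbonyl product would be high in energy. It also expected the acute angles at sulfur to make the hydrogen transfer awkward. The forecaster concluded with a single figure for the barrier. The forecaster expected an uphill step, and it pictured a central transition state. It pictured H8 in flight between C8 and O6 with S9-S5 stretched. It also guessed one distance for H8-C8 and one for S9-S5 at the transition state.

Now the calculation. For the energies that come next, unless something else is named, an energy here is a free energy (harmonic, 1 atm) at M06-2X/def2-TZVP on geometries from B3LYP-D3(BJ)/def2-SVP in the gas phase and a barrier is counted from the minimum at the reactant end of the path. The climb to the saddle point comes out as a 22.8 kcal/mol barrier at M06-2X/def2-TZVP//B3LYP-D3(BJ)/def2-SVP in the gas phase, in free energy (harmonic, 1 atm), above the minimum at the reactant end of the path. The blind forecast of 28.0 kcal/mol for the barrier in free energy (harmonic, 1 atm) above the minimum at the reactant end of the path at M06-2X/def2-TZVP//B3LYP-D3(BJ)/def2-SVP in the gas phase proved 5.2 kcal/mol too high. The step as a whole comes with a 12.8 kcal/mol reaction energy at M06-2X/def2-TZVP//B3LYP-D3(BJ)/def2-SVP in the gas phase, in free energy (harmonic, 1 atm), between the minima at the two ends of the path.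

On to the geometry. For the carbon-hydrogen bond the path opens with H8-C8 at 1.10 Å at the reactant end of the path and comes to H8-C8 at 1.38 Å at the transition state. The forecast of 1.40 Å for H8-C8 proved 0.02 Å too long, which counts as a hit. The sulfur-sulfur bond opens with S9-S5 at 2.25 Å at the reactant end of the path, and the saddle point has S9-S5 at 2.60 Å at the transition state. The forecast of 2.65 Å for S9-S5 proved 0.05 Å too long, which counts as a hit. On the oxygen side of H8, the saddle point has H8-O6 at 1.22 Å, and the path ends with H8-O6 at 0.98 Å at the product end of the path. The reacting ring carries an angle H8-C8-S9-S5 of 3° at the transition state.

What moves at the saddle point? The structure has a single imaginary frequency of 1317i cm-1. Of the stretching of the three forming and breaking bonds in the imaginary mode, H8-C8 makes up 52%. Of the stretching of the three forming and breaking bonds in the imaginary mode, S9-S5 makes up 0%. The path runs in one stage. Along the path H8-C8 and H8-O6 change together.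

Next, the electrons. For this part, charges are IAO charges and bond orders are Wiberg bond orders in the IAO basis, at B3LYP-D3(BJ)/def2-SVP. On S5 the path opens with 0.96 e on S5 at the reactant end of the path, and the saddle point has 0.68 e on S5 at the transition state. O6 opens with -0.80 e on O6 at the reactant end of the path and comes to -0.65 e on O6 at the transition state.

How far have the bonds come at the saddle point? The three bonds that form or break show an H8-C8 bond order of 0.42, an H8-O6 bond order of 0.46 and an S9-S5 bond order of 0.40. The two heavy-atom bonds in the ring show a C8-S9 bond order of 1.37 and an S5-O6 bond order of 1.10. H8-C8 has covered 56% of the way to its product bond order, and H8-O6 has covered 54% of the way to its product bond order. At the transition state, H8-C8 and H8-O6 are about equally far along. S9-S5 has covered 50% of the way to its product bond order at the transition state. On average the three forming and breaking bonds stand at 54% of their change in bond order. The step also has a synchronicity of 0.97 at the transition state. The blind forecast that the transition state would be central holds: this is a central transition state.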